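`CC(=O)/[CH:7]=[CH:9]/[CH2:6][O:2][C:5](C(Cl)(Cl)Cl)=[NH:3]`

Let us begin with what sits where on the board. C7 carries the acetyl group and is joined by a double bond to C9. C9 is bonded to the methylene carbon C6, and C6 holds O2. O2 is bonded to C5, which carries the trichloromethyl group and a double bond to N3. Here is the whole step: `CC(=O)/[CH:7]=[CH:9]/[CH2:6][O:2][C:5](C(Cl)(Cl)Cl)=[NH:3]>>CC(=O)[C@@H:7]([CH:9]=[CH2:6])[NH:3][C:5](C(Cl)(Cl)Cl)=[O:2]`.

The step drawn here, read from left to right, is a [3,3]-sigmatropic rearrangement of an allylic imidate to an amide (the Overman type).

Reading the two sides against each other, we see that N3-C7 forms and O2-C6 breaks. C5-O2 rises to a double bond while N3-C5 drops to a single bond. C6-C9 rises to a double bond and C9-C7 drops to a single bond. At the transition state the reacting atoms form a ring of six atoms, in a chair.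

What can we say from the structures alone? The forecaster reasoned that exchanging the imidate for an amide should provide a large driving force. The forecaster argued that the acetyl group would lose its conjugation with the alkene in the product. It reasoned that this loss would take back part of the driving force. It concluded that the step should be downhill by less than a simple allylic imidate would be. The forecaster mistook C7 for the electrophilic end of the conjugated ketone, though that end is the β carbon, C9. From that premise it reasoned that nitrogen attack at C7 should assist the forming bond. The forecaster expected a concerted barrier with mild electronic assistance.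

Before we write any energy, we fix our terms: here the level is ωB97M-V/def2-TZVP//B3LYP-D3(BJ)/def2-SVP in the gas phase, energies are told in electronic energy and a barrier is measured from the reactant at its lowest located minimum, save where something else is named. For the saddle point of this step the calculation gives a 37.1 kcal/mol barrier in electronic energy above the reactant at its lowest located minimum at ωB97M-V/def2-TZVP//B3LYP-D3(BJ)/def2-SVP in the gas phase. The blind forecast of 27.0 kcal/mol for the barrier in electronic energy above the reactant at its lowest located minimum at ωB97M-V/def2-TZVP//B3LYP-D3(BJ)/def2-SVP in the gas phase was 10.1 kcal/mol too low.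

How does the count change with the kind of energy? Zero-point energy enters next, and we have a 35.9 kcal/mol barrier in electronic energy with zero-point energy above the reactant at its lowest located minimum at ωB97M-V/def2-TZVP//B3LYP-D3(BJ)/def2-SVP in the gas phase. Enthalpy brings a 35.4 kcal/mol barrier in enthalpy above the reactant at its lowest located minimum at ωB97M-V/def2-TZVP//B3LYP-D3(BJ)/def2-SVP in the gas phase. With free energy on the board we have a 37.9 kcal/mol barrier in free energy (harmonic, 1 atm) above the reactant at its lowest located minimum at ωB97M-V/def2-TZVP//B3LYP-D3(BJ)/def2-SVP in the gas phase. The low modes after Grimme give a 37.0 kcal/mol barrier in free energy (low modes after Grimme, 1 atm) above the reactant at its lowest located minimum at ωB97M-V/def2-TZVP//B3LYP-D3(BJ)/def2-SVP in the gas phase.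

The standard state of a free energy for dissolved molecules is the fixed concentration at which each species is taken to stand. Taking that state as molar, the harmonic treatment gives a 37.9 kcal/mol barrier in free energy (harmonic, 1 M) above the reactant at its lowest located minimum at ωB97M-V/def2-TZVP//B3LYP-D3(BJ)/def2-SVP in the gas phase. The Grimme treatment of the low modes gives a 37.0 kcal/mol barrier in free energy (low modes after Grimme, 1 M) above the reactant at its lowest located minimum at ωB97M-V/def2-TZVP//B3LYP-D3(BJ)/def2-SVP in the gas phase.

From where do we count? Everything so far starts from the reactant at its lowest located minimum. The minimum at the reactant end of the path is a starting point of its own, with a 36.2 kcal/mol barrier in electronic energy above the minimum at the reactant end of the path at ωB97M-V/def2-TZVP//B3LYP-D3(BJ)/def2-SVP in the gas phase.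

Where does the step lead? The step has a reaction energy that comes to -17.7 kcal/mol in electronic energy between the minima at the two ends of the path at ωB97M-V/def2-TZVP//B3LYP-D3(BJ)/def2-SVP in the gas phase. It also has a reaction energy that comes to -19.0 kcal/mol in electronic energy between the minima at the two ends of the path at B3LYP-D3(BJ)/def2-SVP in the gas phase. We also find a reaction energy that comes to -16.8 kcal/mol in electronic energy between the reactant and the product, each at its lowest located minimum at ωB97M-V/def2-TZVP//B3LYP-D3(BJ)/def2-SVP in the gas phase. The blind forecast of -15.0 kcal/mol for the reaction energy in electronic energy between the reactant and the product, each at its lowest located minimum at ωB97M-V/def2-TZVP//B3LYP-D3(BJ)/def2-SVP in the gas phase was 1.8 kcal/mol too high, which counts as a hit.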